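`CC1(C)C[C@@H:8]2[CH:6]=[N:9][C@H:5]1[N:3]=[N:4]2>>CC1(C)C[CH:8]=[CH:6][N:9]=[CH:5]1.[N:4]#[N:3]`

`C[C@]1(S(C)(=O)=O)C[C@H:8]2[CH:6]=[N:9][C@@H:5]1[N:3]=[N:4]2>>C[C@]1(S(C)(=O)=O)C[CH:8]=[CH:6][N:9]=[CH:5]1.[N:4]#[N:3]`

The pair shown is made of two reactions of a single class: each time, from left to right as drawn, a retro-Diels-Alder loss of dinitrogen from the bridged adduct of an azine and an alkene or allene.

A single group separates the two structures: where the methyl member has a second methyl group on the ring carbon bonded to C5, the methylsulfonyl member has a methylsulfonyl group. On the left-hand side of each reaction stands one bridged bicyclic molecule, in which the bridgeheads C5 and C8 are joined by three bridges: N3 and N4 with a double bond between them, N9 and C6 with a double bond between them, and a two-carbon bridge made of that substituted ring carbon and a methylene. On the right-hand side stand two molecules: a six-membered ring that holds C5, N9, C6 and C8, and dinitrogen, made of N3 and N4. The bonds C8-N4 and N3-C5 are gone. N4-N3 is a triple bond on the right-hand side. C8-C6 rises to a double bond, C5-N9 rises to a double bond, and N9-C6 drops to a single bond. The changed group stands on neither of the atoms whose bonds change; on both sides it sits next to C5, and a methylene lies between its carbon and C8.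

A difference of 1.0 kcal/mol or less is too close to call; above that, the lower reaction energy is the more negative or less positive one; structures are not part of the comparison: reactants and products are those optimised at B3LYP-D3(BJ)/def2-SVP for both levels; the four reaction energies are electronic energies, computed for the gas phase; a reaction energy is, for both members, the difference between the separate, relaxed molecules of the two sides, left-hand side subtracted from right-hand side.

The reaction energies at B3LYP-D3(BJ)/def2-SVP are -30.3 kcal/mol (the methyl member) and -32.4 kcal/mol (the methylsulfonyl member), so that the methylsulfonyl member lies 2.1 kcal/mol lower.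

The methyl member has a reaction energy of -36.4 kcal/mol at B3LYP-D3(BJ)/def2-TZVP, the methylsulfonyl member one of -39.0 kcal/mol: a difference of 2.6 kcal/mol, and the methylsulfonyl member lies lower.

Run the methylsulfonyl member's reaction forwards and the methyl member's backwards, on paper: the energy of that exchange is the methylsulfonyl member's reaction energy less the methyl member's.

Putting B3LYP-D3(BJ)/def2-TZVP in place of B3LYP-D3(BJ)/def2-SVP shifts the methyl member's reaction energy by -6.1 kcal/mol and the methylsulfonyl member's by -6.6 kcal/mol: the difference goes from -2.1 kcal/mol to -2.6 kcal/mol, a change of 0.5 kcal/mol.

For 416 counted pairs from 385 reactions of the class, this change of level shifts a reaction energy by 5.7 kcal/mol and the difference within a pair by 0.2 kcal/mol, median sizes; in eight pairs out of ten the difference changes by at most 0.5 kcal/mol; of 191 pairs with a lower member at B3LYP-D3(BJ)/def2-SVP, that member is still the lower at B3LYP-D3(BJ)/def2-TZVP in 182, the other one in none, and the call is too close in 9; the pairs counted for the class include this pair.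

If a pair is a new one of this class, the difference at B3LYP-D3(BJ)/def2-SVP serves as the estimate at B3LYP-D3(BJ)/def2-TZVP, to within 0.5 kcal/mol eight times out of ten; the lower member stays the lower in 182 of 191 pairs that can be ranked; for a single reaction energy the median shift is 5.7 kcal/mol: at least twice a difference's 0.2 kcal/mol; what is measured is the change of level, not the error of either level.

Held against that rule, this pair's difference changes by 0.5 kcal/mol, within the rule's 0.5 kcal/mol; and the methylsulfonyl member keeps the lower reaction energy from B3LYP-D3(BJ)/def2-SVP to B3LYP-D3(BJ)/def2-TZVP.

How often such an estimate holds was counted on some computed cases of the class; for further cases it may hold less often.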